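`C/[N:2]=[CH:1]/[C:3](OC(F)(F)F)=[CH:8]\[O:4][C:6](C)=O`

You have one bond to make, N2-C6, and one bond to break, O4-C6, in this reaction as drawn: `C/[N:2]=[CH:1]/[C:3](OC(F)(F)F)=[CH:8]\[O:4][C:6](C)=O>>C[N:2](/[CH:1]=[C:3](/OC(F)(F)F)[CH:8]=[O:4])[C:6](C)=O`. As drawn, from left to right, this step is a 1,5-shift of an acyl group from oxygen to nitrogen.

What is the molecule on the left? It is an open chain with an imine at one end, where N2 is double-bonded to C1 and carries a methyl group. At the other end you see an enol acetate: C3 is double-bonded to C8, and O4 links C8 to the acetyl carbon C6. What does C6 carry? A methyl group and a carbonyl oxygen. C3, in the middle of the chain, bears a trifluoromethoxy group.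

And the molecule on the right? It is an open chain as well, with an enamide at one end and an aldehyde at the other. The acetyl group now stands on N2, whose new bond to C6 makes it an amide nitrogen with three carbon neighbours: C1, C6 and the methyl carbon. O4 has lost C6 and is the aldehyde oxygen on C8.

What must the drawing do along the chain between N2 and O4? N2-C1 drops to a single bond and C1-C3 rises to a double bond. C3-C8 drops to a single bond and C8-O4 rises to a double bond.

For both reaction energies the reactant side's energy is taken off the product side's: a difference between the reactant and the product, each at its lowest located minimum; the geometries, the harmonic frequencies and the energies all come from one level, B3LYP-D3(BJ)/def2-SVP in the gas phase; the class is one in which one molecule becomes another. For this step the calculation gives a reaction energy of -9.6 kcal/mol in electronic energy and of -8.7 kcal/mol with zero-point energy: its correction is +0.9 kcal/mol. Every vibration keeps some energy even at absolute zero, its zero-point energy; no molecule is gained or lost here, so the correction reflects stiffer or softer vibrations, not more or fewer of them. Across all classes, over 14,077 computed steps in which one molecule becomes another (none larger than 26 non-hydrogen atoms), the middle one of the corrections is 0.0 kcal/mol; four in five stay between -0.9 kcal/mol and +1.8 kcal/mol; a step of an unknown class can go by its electronic reaction energy alone, give or take 1.8 kcal/mol. The 156 steps counted for this class have their median correction at +0.8 kcal/mol, and four in five of the corrections lie between +0.3 kcal/mol and +1.3 kcal/mol; this step's own correction lies inside that range. Knowing the class sharpens the estimate: add 0.8 kcal/mol to the electronic reaction energy of a further step to reach the one with zero-point energy, margin 0.5 kcal/mol (how far that range reaches from its median); what the margin covers is the correction's spread, not the error of a reaction energy. Here the rule by the count of molecules leaves -9.6 kcal/mol as it stands, and the calculation gives -8.7 kcal/mol: a gap of 0.9 kcal/mol, inside that rule's margin of 1.8 kcal/mol. By the class's median, -9.6 kcal/mol plus 0.8 kcal/mol, the estimate for this step is -8.8 kcal/mol: a gap of 0.1 kcal/mol to the computed -8.7 kcal/mol, inside the class's margin of 0.5 kcal/mol; on this step the class's rule is the closer of the two.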